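The forecaster had only the two drawn structures, the list of bonds that change, and the method to be used. It had no geometry, no energy and no charge to lean on. The starting material is `C=C(N)CN(C)C(O)OC`, the product `COC(C)(N)CN(C)C=O`, and with labels on the reacting atoms the step reads `CN(C[C:6](N)=[CH2:5])[CH:3]([OH:7])[O:4]C>>CN(C[C:6](N)([O:4]C)[CH3:5])[CH:3]=[O:7]`.

What the drawings show is plain enough. C3 carries a hydroxyl group, O7 with H7, and a methoxy group through O4. A few atoms away sits a double bond between C6 and C5, with an amino group on C6. In the product the former H7 sits on C5, so C5-H7 forms and O7-H7 breaks. The methoxy oxygen has changed carbons: C3-O4 breaks and C6-O4 forms. C3-O7 rises to a double bond, giving a formyl group on nitrogen, and C6-C5 drops to a single bond. The reacting atoms close a ring of six atoms at the transition state.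

The forecaster reasoned that the amino group on C6 should push electron density onto C5. It expected C5 to take up the proton readily, and it expected C6 to turn positive where the methoxy oxygen arrives. The forecaster thought that the nitrogen on C3 would loosen the bond to the leaving oxygen. The forecaster argued that this help from both ends should keep the cost down. It also judged that moving an alkoxy group between two carbons with no outside proton relay would remain expensive. For the geometry, the forecaster pictured the breaking bond to the methoxy oxygen as moderately stretched. It expected the new bond to that oxygen to be still long. Overall the forecaster expected a saddle point roughly midway between the two ends.

Now to the optimised structure, beginning with the hydrogen. At the reactant end the hydroxyl bond is ordinary, with O7-H7 at 0.98 Å at the reactant end of the path. The saddle point has O7-H7 at 1.65 Å at the transition state and C5-H7 at 1.17 Å. The methoxy oxygen comes next, and its old bond starts with C3-O4 at 1.41 Å at the reactant end of the path. The calculation finds C3-O4 at 1.53 Å at the transition state. The forecast of 1.90 Å for C3-O4 is 0.37 Å longer than the calculated value. On the other side of that oxygen, the structure shows C6-O4 at 2.36 Å, against C6-O4 at 1.44 Å at the product end of the path. For this new contact, the blind forecast of 2.15 Å for C6-O4 at the transition state is 0.21 Å shorter than the calculated value.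

How far has each bond come by that point? A word on the bookkeeping: charges are IAO charges and bond orders are Wiberg bond orders in the IAO basis, at B3LYP-D3(BJ)/def2-SVP. For the hydrogen pair, O7-H7 has made 79% of its change in bond order at the transition state, and C5-H7 has made 75% of its change in bond order. For the oxygen pair, C3-O4 has made 21% of its change in bond order, and C6-O4 has made 12% of its change in bond order. Along the path C3-O4 lags behind C5-H7, and along the path C6-O4 lags behind O7-H7. The path has a single stage. C6 is worth a look here, with 0.11 e on C6 at the reactant end of the path and 0.30 e on C6 at the transition state. Across the set, on average the four forming and breaking bonds stand at 47% of their change in bond order. As to where the saddle point lies on the way, the blind forecast that the transition state would be central holds: the transition state is central.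

That leaves the energies, and a convention goes with them: unless something else is named, an energy here is an electronic energy at ωB97M-V/def2-TZVP on geometries from B3LYP-D3(BJ)/def2-SVP in the gas phase, and a barrier is counted from the minimum at the reactant end of the path. The step ends with a reaction energy in electronic energy between the minima at the two ends of the path at ωB97M-V/def2-TZVP//B3LYP-D3(BJ)/def2-SVP in the gas phase that comes to -18.6 kcal/mol. Getting over the top means a 39.9 kcal/mol barrier in electronic energy above the minimum at the reactant end of the path at ωB97M-V/def2-TZVP//B3LYP-D3(BJ)/def2-SVP in the gas phase. On that height, the blind forecast of 34.0 kcal/mol for the barrier in electronic energy above the minimum at the reactant end of the path at ωB97M-V/def2-TZVP//B3LYP-D3(BJ)/def2-SVP in the gas phase lies 5.9 kcal/mol under the calculated value.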